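Notes to self on `[CH:8]#[N+:9][S-:2].[CH:7]#[CH:3]>>[cH:8]1[n:9][s:2][cH:3][cH:7]1`. On one partner, `[CH:8]#[N+:9][S-:2]`, C8 carries one hydrogen and is triple-bonded to N9. S2 sits on N9 as the end atom of the chain, with the formal negative charge on sulfur and the formal positive charge on nitrogen. The other partner, `[CH:7]#[CH:3]`, has one hydrogen each on C7 and C3 and a triple bond between them. So neither partner carries a substituent: the reacting ends are C8 and S2 of the three-atom chain and C7 and C3 of the alkyne. The two new bonds are C8-C7 and S2-C3, and the product `[cH:7]1[cH:8][n:9][s:2][cH:3]1` is a five-membered ring holding C8, N9, S2, C3 and C7.

Where did the structures come from? The saddle point and the minima on both sides were optimised at B3LYP-D3(BJ)/def2-SVP in the gas phase, and every other level here is a single-point energy on those structures. That leaves three things to pin down. How high is the barrier at the level of the geometry? How much energy does the step release? How far do the numbers differ from one level to the next? The level is B3LYP-D3(BJ)/def2-SVP in the gas phase and the energies are given in electronic energy, unless something else is named; a barrier is counted from the separated molecules. The calculation gives a barrier of 5.6 kcal/mol in electronic energy above the separated molecules at B3LYP-D3(BJ)/def2-SVP in the gas phase. The step as drawn comes with a reaction energy of -86.9 kcal/mol in electronic energy between the separate, relaxed molecules of the two sides at B3LYP-D3(BJ)/def2-SVP in the gas phase.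

Now the basis set. What comes out for the barrier and the step when the basis set is swapped and the rest of the level's name stays? Here the computed values are a barrier of 4.9 kcal/mol in electronic energy above the separated molecules at B3LYP-D3(BJ)/6-31G(d)//B3LYP-D3(BJ)/def2-SVP in the gas phase and, for the step as drawn, a reaction energy of -89.5 kcal/mol in electronic energy between the separate, relaxed molecules of the two sides at B3LYP-D3(BJ)/6-31G(d)//B3LYP-D3(BJ)/def2-SVP in the gas phase. Set against B3LYP-D3(BJ)/def2-SVP, B3LYP-D3(BJ)/6-31G(d)//B3LYP-D3(BJ)/def2-SVP moves the barrier, counted from the separated molecules, by 0.7 kcal/mol, which counts as about the same, both in electronic energy in the gas phase.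

One level remains, on that same basis set under another functional name. What does this one give? The calculation arrives at a barrier of 9.0 kcal/mol in electronic energy above the separated molecules at B3LYP/6-31G(d)//B3LYP-D3(BJ)/def2-SVP in the gas phase. For the step as drawn there is a reaction energy of -85.2 kcal/mol in electronic energy between the separate, relaxed molecules of the two sides at B3LYP/6-31G(d)//B3LYP-D3(BJ)/def2-SVP in the gas phase. Set against B3LYP-D3(BJ)/def2-SVP, B3LYP/6-31G(d)//B3LYP-D3(BJ)/def2-SVP raises the barrier, counted from the separated molecules, by 3.4 kcal/mol, both in electronic energy in the gas phase.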